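In `[CH:8]#[N+:5][NH-:6].COB(OC)/[CH:3]=[CH:7]/C>>COB(OC)[C@@H:3]1[NH:6][N:5]=[CH:8][C@H:7]1C` the bonds to be made are C8-C7 and N6-C3, and no pair of bonded atoms is separated outright. As drawn, from left to right, this step is a 1,3-dipolar cycloaddition of a nitrile imine to an alkene. The nitrile imine is a chain of three heavy atoms, C8, N5 and N6. C8 carries one hydrogen and is triply bonded to N5; N5 bears the formal positive charge and is singly bonded to N6; N6 carries one hydrogen and the formal negative charge. The alkene has its double bond between C3 and C7. C3 carries one hydrogen and a dimethoxyboryl group, attached through boron, whose two oxygen atoms each bear a methyl group. C7 carries one hydrogen and a methyl group, and the two substituents stand trans across the double bond as drawn. The product is a single neutral molecule with a five-membered ring made up of C3, N6, N5, C8 and C7, and it has no formal charges. In that ring C8-N5 drops to a double bond and C7-C3 drops to a single bond. C3 and C7 are stereocentres in the product, each drawn with a defined configuration, with boron on C3 and the methyl group on C7. Electronic energies in the gas phase are used throughout; one set of geometries, optimised at B3LYP-D3(BJ)/def2-SVP, serves both levels; reaction energies are differences between the separate, relaxed molecules of the two sides. The reaction energy of this step is -50.2 kcal/mol at B3LYP/def2-SVP, -57.3 kcal/mol at B3LYP-D3(BJ)/def2-SVP; that is a shift of -7.1 kcal/mol. Among the 323 steps counted for this class, the median shift is -7.1 kcal/mol, with eight of ten between -9.2 kcal/mol and -5.6 kcal/mol; among those counted, this step lies inside that span. Given a further step of the class, the class's rule gives its reaction energy at B3LYP-D3(BJ)/def2-SVP as the one at B3LYP/def2-SVP less 7.1 kcal/mol, give or take 2.1 kcal/mol (how far the span above reaches from its median); that margin is on the change of level alone. Worked on this step, -50.2 kcal/mol less 7.1 kcal/mol makes -57.3 kcal/mol: the value at B3LYP-D3(BJ)/def2-SVP, to the tenth.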